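The question is this: for `O=C1CC[N+:1](=[CH2:8])[N-:4]1.C[C:3]#[C:2]c1cccc(Cl)c1>>C[C:3]1=[C:2](c2cccc(Cl)c2)[CH2:8][N:1]2CCC(=O)[N:4]21`, how high is the barrier, how long are the two forming bonds at the transition state, and how far along the path does that transition state lie?

The forecaster reasoned that the methylene carbon C8 would be the electrophilic end and that the anionic nitrogen N4 would be the nucleophilic end. The step drawn here, read from left to right, is a 1,3-dipolar cycloaddition of an azomethine imine to an alkyne. Partner A is `[CH2:8]=[N+:1]1CCC(=O)[N-:4]1`, which bears N1, N4 and C8, and partner B is `C[C:3]#[C:2]c1cccc(Cl)c1`, which bears C2 and C3. In partner A, N1 carries the methylene carbon C8 and is bonded to N4, and N4 is bonded to the carbonyl carbon of the five-membered ring. In partner B, C3 carries a methyl group and C2 carries a meta-chlorophenyl ring. The bonds that must form are C8-C2 and N4-C3, while C8-N1 drops to a single bond and C2-C3 drops to a double bond.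

The forecaster judged the methyl group and the aryl ring to be mild perturbations. It concluded that partner B would behave as an essentially unactivated alkyne. The forecaster reasoned that conjugation with the carbonyl group would leave partner A only moderately reactive. The barrier above the complex should then be the one expected of a moderately reactive partner meeting a plain alkyne. The forecaster expected both forming bonds to be still long at the transition state. It reasoned that N4-C3 would be slightly longer than C8-C2 because of the methyl group at that end. The forecaster pictured bonds far from complete and an alkyne only partly bent. It concluded that the transition state would be central.

Energies are given in electronic energy at ωB97M-V/def2-TZVP//B3LYP-D3(BJ)/def2-SVP in the gas phase and a barrier is counted from the complex of the two partners, unless something else is named. The path has a single stage. On the cost of deforming the partners, the electronic distortion energy of partner A at B3LYP-D3(BJ)/def2-SVP in the gas phase, 12.1 kcal/mol, and that of partner B, 13.1 kcal/mol, are about the same. Against this stands an electronic interaction energy of -19.2 kcal/mol between the two distorted partners at the transition state at B3LYP-D3(BJ)/def2-SVP in the gas phase. The 12.1 kcal/mol of electronic energy to distort partner A, the 13.1 kcal/mol of electronic energy to distort partner B and the electronic interaction energy of -19.2 kcal/mol between them add up to the barrier of 6.0 kcal/mol in electronic energy above the separated molecules at B3LYP-D3(BJ)/def2-SVP in the gas phase. The height asked for in the question is a barrier that comes to 19.5 kcal/mol in electronic energy above the complex of the two partners at ωB97M-V/def2-TZVP//B3LYP-D3(BJ)/def2-SVP in the gas phase. The blind forecast of 19.0 kcal/mol for the barrier in electronic energy above the complex of the two partners at ωB97M-V/def2-TZVP//B3LYP-D3(BJ)/def2-SVP in the gas phase turned out 0.5 kcal/mol too low, which counts as a hit. The step as a whole carries a -48.4 kcal/mol reaction energy in electronic energy between the minima at the two ends of the path at ωB97M-V/def2-TZVP//B3LYP-D3(BJ)/def2-SVP in the gas phase.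

Now the geometry of the saddle point. The optimised structure has a C8-C2 distance of 2.17 Å at the transition state. The forecast of 2.28 Å for C8-C2 turned out 0.11 Å too long, which counts as a hit. The second new bond appears with an N4-C3 distance of 2.26 Å. The forecast of 2.33 Å for N4-C3 turned out 0.07 Å too long, which counts as a hit. The path ends with a C8-C2 distance of 1.52 Å at the product end of the path and an N4-C3 distance of 1.39 Å.

How far along the path does the saddle point stand? Charges are IAO charges and bond orders are Wiberg bond orders in the IAO basis, at B3LYP-D3(BJ)/def2-SVP. The computed structure carries a C8-C2 bond order of 0.34 at the transition state and an N4-C3 bond order of 0.27. The old bonds show a C8-N1 bond order of 1.40 and a C2-C3 bond order of 2.37. C8-C2 has made 33% of its change in bond order, and N4-C3 has made 25% of its change in bond order. The two forming bonds have made 29% of their change in bond order on average. The two partners also share a synchronicity of 0.85 at the transition state. Partner A has given up 0.03 e of charge at the transition state, and partner B has taken up 0.03 e of charge at the transition state. The blind forecast that the transition state would be central does not hold: the saddle point is early.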